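The bonds to be made and broken carry their atom labels in this drawing: `CN(C)C(=O)[C@@:5](C)([CH3:2])[O:8][CH:4]=[O:6]>>CN(C)C(=O)[C:5](C)=[CH2:2].[O:8]=[CH:4][OH:6]`. The step drawn here, read from left to right, is an ester pyrolysis (syn elimination of an acid from a carboxylic or carbonic ester). H2-O6 forms, and H2-C2 and C5-O8 break. The left side is one molecule, a formate ester whose alcohol carbon is C5. C5 carries the dimethylamide group through its carbonyl carbon, and it also carries two methyl groups, one of which is C2 with H2 on it. The formate part is small: C4 has a hydrogen as its one substituent beyond the two oxygens. O6 is the carbonyl oxygen of that formate, and O8 is the oxygen that ties it to C5. The right side is two molecules. One is an unsaturated amide, with the methylene end C2 double-bonded to C5 and the dimethylamide group still on C5. The other is formic acid, in which O6 now holds the former H2 as its hydroxyl oxygen. C2-C5 rises to a double bond. O8-C4 rises to a double bond, and C4-O6 drops to a single bond, which swaps the roles of the two oxygens on C4: O8 becomes the carbonyl oxygen of the acid. At the transition state the reacting atoms form a ring of six atoms. The geometries, the harmonic frequencies and the energies all come from one level, B3LYP-D3(BJ)/def2-SVP in the gas phase; throughout this class one molecule becomes two; the two reaction energies told here are taken between the separate, relaxed molecules of the two sides, as the product side's energy less the reactant side's. A correction of -2.7 kcal/mol leads from this step's reaction energy of 19.2 kcal/mol in electronic energy to 16.5 kcal/mol with zero-point energy. Zero-point energy is what vibrations hold even at absolute zero; where one molecule splits, some of its vibrations turn into translation and rotation of the two parts, which takes from the product side's zero-point energy. Across all classes, over 8,144 computed steps in which one molecule becomes two (none larger than 24 non-hydrogen atoms), the corrections have their median at -3.8 kcal/mol; -5.0 kcal/mol to -2.4 kcal/mol holds four in five; where no class is known, take 3.8 kcal/mol off the electronic reaction energy and keep a margin of 1.4 kcal/mol. For the 226 steps counted in this class alone the correction has a median of -3.0 kcal/mol and spans -3.5 kcal/mol to -2.4 kcal/mol in four cases of five; this step lies inside that range. The finer rule puts the reaction energy with zero-point energy of a further step of the class at its electronic reaction energy less 3.0 kcal/mol, margin 0.6 kcal/mol, as far as that range reaches from the median; both margins are on the correction between the two kinds of energy, neither on the level's own error. Here the rule by the count of molecules yields 15.4 kcal/mol and the calculation 16.5 kcal/mol: a gap of 1.1 kcal/mol, inside that rule's margin of 1.4 kcal/mol. The class's rule on this step: 19.2 kcal/mol less 3.0 kcal/mol gives 16.2 kcal/mol, 0.3 kcal/mol from the computed 16.5 kcal/mol, inside the class's margin of 0.6 kcal/mol; of the two the class's rule lands nearer.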